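`O=c1o[cH:8][cH:3][c:1](C(F)(F)F)[cH:2]1.[CH:6]#[CH:9]>>O=C1O[C@@H:8]2[CH:3]=[C:1](C(F)(F)F)[C@H:2]1[CH:6]=[CH:9]2`

`O=c1o[cH:8][cH:3][c:1](C(F)(F)F)[cH:2]1.CS[C:6]#[CH:9]>>CS[C:6]1=[CH:9][C@H:8]2OC(=O)[C@@H:2]1[C:1](C(F)(F)F)=[CH:3]2`

The pair shown is made of two reactions of a single class: from left to right as drawn, a Diels-Alder reaction of a 2-pyrone with an alkyne each time.

The hydrogen member and the methylthio member have the same pyrone on the left-hand side, a six-membered ring of five carbons and one oxygen that carries a carbonyl group and a trifluoromethyl group. In each member the left-hand side is two separate molecules, the pyrone and an alkyne, and the right-hand side is one bicyclic molecule. The pyrone brings C8, C3, C1 and C2: C8 is bonded to the ring oxygen, C2 to the carbonyl carbon, and C1 bears the trifluoromethyl group. The alkyne brings C6 and C9. On the right-hand side of both members stand two bonds that the left-hand side does not have, C2-C6 and C8-C9, and no bond between any two atoms is gone. C6-C9, a triple bond on the left, is a double bond on the right. C3-C8 and C2-C1 each drop to a single bond, and C1-C3 rises to a double bond. One group is changed: C6 carries a hydrogen atom in the hydrogen member and a methylthio group, attached through sulfur, in the methylthio member. That group stands on C6 on both sides, on an atom whose bonds change, and on the right-hand side C6 is bonded to C2 and C9.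

The four reaction energies are electronic energies, computed for the gas phase; the structures of reactants and products were optimised once, at B3LYP-D3(BJ)/def2-SVP, and both levels use them; two reaction energies within 1.0 kcal/mol of each other are too close to call; otherwise the more negative one is named as the lower; right-hand side less left-hand side, taken between the separate, relaxed molecules of the two sides: that is either member's reaction energy.

The hydrogen member has a reaction energy of -34.2 kcal/mol at B3LYP/def2-SVP, the methylthio member one of -33.9 kcal/mol: a difference of 0.3 kcal/mol, too close to call.

At B3LYP-D3(BJ)/def2-SVP the reaction energy of the hydrogen member is -40.4 kcal/mol and that of the methylthio member -42.9 kcal/mol; the methylthio member's reaction energy is the lower of the two, by 2.5 kcal/mol.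

The difference, the methylthio member's reaction energy less the hydrogen member's, is itself a reaction energy: that of a formal exchange, the methylthio member's reaction run forwards and the hydrogen member's run backwards.

From B3LYP/def2-SVP to B3LYP-D3(BJ)/def2-SVP, -6.2 kcal/mol is the shift of the hydrogen member's reaction energy and -9.0 kcal/mol that of the methylthio member's; the difference between the two changes by 2.8 kcal/mol, from +0.3 kcal/mol to -2.5 kcal/mol.

For this class the count runs over 533 pairs, which draw on 315 reactions: 1.1 kcal/mol is the median size of a difference's change, 8.9 kcal/mol that of a reaction energy's shift; in eight pairs out of ten the change is 2.3 kcal/mol or less; of 419 pairs with a lower member at B3LYP/def2-SVP, that member is still the lower at B3LYP-D3(BJ)/def2-SVP in 364, the other one in 4, and the call is too close in 51; this pair was itself counted.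

For one more pair from the class, no correction is applied: the difference at B3LYP/def2-SVP is taken over at B3LYP-D3(BJ)/def2-SVP, and eight times out of ten that misses by 2.3 kcal/mol or less; of the 419 ranked pairs the ranking survives in 364; single reaction energies are shifted at least twice as much, 8.9 kcal/mol against 1.1 kcal/mol in the median; the accuracy of either level is not what these counts test.

This pair: a change of 2.8 kcal/mol in the difference, outside the 2.3 kcal/mol that covers eight pairs in ten; no ranking can be given at B3LYP/def2-SVP; at B3LYP-D3(BJ)/def2-SVP the methylthio member is the lower.

How often such an estimate holds was counted on some computed cases of the class; for further cases it may hold less often.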